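`C/[C:9]([C:4](=O)[CH3:3])=[C:5](\N)O`

At the saddle point the reacting atoms C3, C4, C9 and C5 form a ring of four atoms, and every bond that changes lies in that ring. The reactant `C/[C:9]([C:4](=O)[CH3:3])=[C:5](\N)O` carries an acetyl group on C9: C4 is the carbonyl carbon and C3 its methyl group. C9 is joined by a double bond to C5, the carbon that bears the amino and the hydroxyl group. In the product `C[C:9](=[C:4]=O)[C:5](N)(O)[CH3:3]` the methyl carbon C3 stands on C5. The whole step reads `C/[C:9]([C:4](=O)[CH3:3])=[C:5](\N)O>>C[C:9](=[C:4]=O)[C:5](N)(O)[CH3:3]`. The methyl group therefore passes from one neighbour of C9 to the other: C3-C4 breaks and C3-C5 forms. In the drawn structures C5-C9 drops to a single bond and C4-C9 rises to a double bond, which leaves C4 doubly bonded both to its oxygen and to C9, while C5 ends with four single bonds.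

The saddle point and the minima on both sides of it were optimised at B3LYP-D3(BJ)/def2-SVP in the gas phase; each further level is a single point on those structures. How high is the barrier for moving a methyl group across this ring? What does each of the other levels give for it, and what for the reaction energy? A convention comes before any energy: unless something else is named, an energy here is an electronic energy at B3LYP-D3(BJ)/def2-SVP in the gas phase, and a barrier is counted from the minimum at the reactant end of the path.

For the barrier the four levels stand side by side: with the saddle point and the minima on both sides kept as optimised at B3LYP-D3(BJ)/def2-SVP, the barrier in electronic energy above the minimum at the reactant end of the path in the gas phase comes to 67.9 kcal/mol at B3LYP-D3(BJ)/def2-SVP, 68.3 kcal/mol at B3LYP/def2-SVP, 69.5 kcal/mol at M06-2X/def2-TZVP and 68.1 kcal/mol at ωB97M-V/def2-TZVP.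

The reaction energies belong to the same structures. The level of the geometry yields a 21.7 kcal/mol reaction energy in electronic energy between the minima at the two ends of the path at B3LYP-D3(BJ)/def2-SVP in the gas phase. With the dispersion term left out, the result is a 22.0 kcal/mol reaction energy in electronic energy between the minima at the two ends of the path at B3LYP/def2-SVP//B3LYP-D3(BJ)/def2-SVP in the gas phase. The next level returns a 16.5 kcal/mol reaction energy in electronic energy between the minima at the two ends of the path at M06-2X/def2-TZVP//B3LYP-D3(BJ)/def2-SVP in the gas phase. The remaining level has a 16.4 kcal/mol reaction energy in electronic energy between the minima at the two ends of the path at ωB97M-V/def2-TZVP//B3LYP-D3(BJ)/def2-SVP in the gas phase.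

There remain the shifts of the barrier against the level of the geometry, in the same order of levels. As for dispersion, at B3LYP-D3(BJ)/def2-SVP, in electronic energy, the D3(BJ) dispersion term moves the barrier, counted from the minimum at the reactant end of the path, by 0.4 kcal/mol, which counts as about the same. Next, in electronic energy in the gas phase, the change from B3LYP-D3(BJ)/def2-SVP to M06-2X/def2-TZVP//B3LYP-D3(BJ)/def2-SVP raises the barrier, counted from the minimum at the reactant end of the path, by 1.6 kcal/mol. Finally, in electronic energy in the gas phase, the change from B3LYP-D3(BJ)/def2-SVP to ωB97M-V/def2-TZVP//B3LYP-D3(BJ)/def2-SVP moves the barrier, counted from the minimum at the reactant end of the path, by 0.1 kcal/mol, which counts as about the same.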